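Which bonds change in the step `[H]/N=[C:5](/C)[CH2:6][CH:1](O)[N:2](C)C>>O[CH:1]=[CH2:6].[H]/N=[C:5](/C)[N:2](C)C`, and where does its barrier stand among the barriers of its class?

The bonds to be made and broken are these: N2-C5 forms, while C6-C5 and C1-N2 break. What changes in this step is this: a carbon-nitrogen bond forms, a carbon-carbon bond breaks, a carbon-nitrogen bond breaks and a carbon-carbon single bond becomes a double bond; the class of this step holds steps that start from one molecule, taken from two public data sets and computed anew, that share one pattern of such changes with it. For the class it counts which bonds change and which of them share an atom, nothing else in the molecule; no member has more than 10 non-hydrogen atoms.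

The reactant `[H]/N=[C:5](/C)[CH2:6][CH:1](O)[N:2](C)C` is a single open-chain molecule in which no atom bears a formal charge as drawn. C5 is an imine carbon: it has a double bond to a nitrogen that bears one hydrogen, and it also carries a methyl group and the methylene carbon C6. C6 links C5 to C1. C1 bears a hydroxyl group and one hydrogen, and it is joined to N2, the nitrogen of a dimethylamino group. Two carbons, C1 and C6, lie between N2 and C5 in the reactant. In the calculation, the reacting atoms C1, N2, C5 and C6 form a ring of four atoms at the saddle point. The step gives two molecules. In `[H]/N=[C:5](/C)[N:2](C)C`, an amidine, C5 now bears N2, the imine nitrogen and the methyl group. In `[CH2:6]=[CH:1]O`, vinyl alcohol, C1-C6 rises to a double bond, with C1 bearing the hydroxyl group and C6 standing as a methylene end.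

Barriers from the minimum at the reactant end of the path, in electronic energy, in the gas phase, on geometries optimised at B3LYP-D3(BJ)/def2-SVP. This step's barrier reads 72.8 kcal/mol at B3LYP/def2-SVP and 69.9 kcal/mol at B3LYP-D3(BJ)/def2-SVP, a move by -2.9 kcal/mol. Among the 419 steps of its class computed alike the median move is -0.5 kcal/mol; between -1.5 kcal/mol and +0.1 kcal/mol lie eight of ten: this step lies under the lower end of that span. The class's median move is small, -0.5 kcal/mol, so it is the allowance that counts; take the barrier at B3LYP/def2-SVP of a next step computed alike and add the median of its class; the barrier at B3LYP-D3(BJ)/def2-SVP should lie within 1.0 kcal/mol of that: of the steps counted, eight of ten or more bear that out. With nothing added this step's barrier at B3LYP/def2-SVP lies 2.9 kcal/mol from the one at B3LYP-D3(BJ)/def2-SVP; the class's median brings it to 72.3 kcal/mol, which is 2.4 kcal/mol off: outside the allowance. The 419 steps counted include this step.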